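The question is what the barrier of this step is, and how its value depends on the kind of energy quoted. In `CC(=O)[N-:1][N+:3](C)=[CH2:2].CC(C)[C:8]#[CH:7]>>CC(=O)[N:1]1[N:3](C)[CH2:2][C:8](C(C)C)=[CH:7]1`, an acetyl group sits on N1, a methyl group sits on N3 and C2 is a bare methylene end, while on the alkyne an isopropyl group sits on C8 and C7 carries hydrogen. N1 bears the negative formal charge and N3 the positive one. The step drawn here, read from left to right, is a 1,3-dipolar cycloaddition of an azomethine imine to an alkyne. Two bonds form, C2-C8 and N1-C7. C2-N3 drops to a single bond, and C8-C7 drops to a double bond. The product holds a five-membered ring.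

The forecaster reasoned that the acetyl group delocalizes the negative charge into its carbonyl. It reasoned that this makes the dipole less reactive and raises the barrier. The forecaster judged an alkyne a poorer partner than an activated alkene. The forecaster expected a strongly downhill reaction, since one pi bond of the alkyne and the weak pi bond of the dipole would become two strong sigma bonds. It expected the lost conjugation into the acetyl group and the closing of the ring to trim that gain.

For the numbers, what follows is electronic energy at ωB97M-V/def2-TZVP on geometries from B3LYP-D3(BJ)/def2-SVP in the gas phase, with each barrier counted from the separated molecules, wherever nothing else is named. The calculation finds a barrier of 13.9 kcal/mol above the separated molecules, in electronic energy at ωB97M-V/def2-TZVP//B3LYP-D3(BJ)/def2-SVP in the gas phase for the saddle point. The blind forecast of 17.0 kcal/mol for the barrier in electronic energy above the separated molecules at ωB97M-V/def2-TZVP//B3LYP-D3(BJ)/def2-SVP in the gas phase proved 3.1 kcal/mol too high.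

The first correction brings a barrier of 14.8 kcal/mol above the separated molecules, in electronic energy with zero-point energy at ωB97M-V/def2-TZVP//B3LYP-D3(BJ)/def2-SVP in the gas phase. The enthalpy of activation is the heat content of the saddle point minus that of the separated molecules, with zero-point and thermal energy counted in. Its value here is a barrier of 14.5 kcal/mol above the separated molecules, in enthalpy at ωB97M-V/def2-TZVP//B3LYP-D3(BJ)/def2-SVP in the gas phase. Next stands a barrier of 27.6 kcal/mol above the separated molecules, in free energy (harmonic, 1 atm) at ωB97M-V/def2-TZVP//B3LYP-D3(BJ)/def2-SVP in the gas phase. Going from electronic energy to free energy (harmonic, 1 atm) at B3LYP-D3(BJ)/def2-SVP in the gas phase raises the barrier, counted from the separated molecules, by 13.7 kcal/mol. The treatment of the low modes brings a barrier of 28.2 kcal/mol above the separated molecules, in free energy (low modes after Grimme, 1 atm) at ωB97M-V/def2-TZVP//B3LYP-D3(BJ)/def2-SVP in the gas phase. The choice of standard state then brings a barrier of 25.7 kcal/mol above the separated molecules, in free energy (harmonic, 1 M) at ωB97M-V/def2-TZVP//B3LYP-D3(BJ)/def2-SVP in the gas phase, and with the low modes treated as before, a barrier of 26.3 kcal/mol above the separated molecules, in free energy (low modes after Grimme, 1 M) at ωB97M-V/def2-TZVP//B3LYP-D3(BJ)/def2-SVP in the gas phase.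

The step leads to the ring. The path shows a -59.2 kcal/mol reaction energy between the minima at the two ends of the path, in electronic energy at ωB97M-V/def2-TZVP//B3LYP-D3(BJ)/def2-SVP in the gas phase. The geometry level shows a -59.5 kcal/mol reaction energy between the minima at the two ends of the path, in electronic energy at B3LYP-D3(BJ)/def2-SVP in the gas phase. The two sides show a -62.4 kcal/mol reaction energy between the separate, relaxed molecules of the two sides, in electronic energy at ωB97M-V/def2-TZVP//B3LYP-D3(BJ)/def2-SVP in the gas phase. The blind forecast of -47.0 kcal/mol for the reaction energy in electronic energy between the separate, relaxed molecules of the two sides at ωB97M-V/def2-TZVP//B3LYP-D3(BJ)/def2-SVP in the gas phase proved 15.4 kcal/mol too high.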